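`[N-:1]=[N+:4]=[O:7].C[C:3]#[C:9]c1cccc(F)c1`

The ring in which the bonds change has five atoms, N1, N4, O7, C3 and C9, in the reaction `[N-:1]=[N+:4]=[O:7].C[C:3]#[C:9]c1cccc(F)c1>>C[c:3]1[o:7][n:4][n:1][c:9]1-c1cccc(F)c1`. Three of these atoms come from nitrous oxide, an open chain with N4 at its centre. N4 carries a formal positive charge and N1, the terminal nitrogen, a formal negative charge, while O7 is the terminal oxygen; both ends are drawn with double bonds to N4. The other two atoms are the carbons of an internal alkyne, joined by the C3-C9 triple bond. C3 carries a methyl group. C9 carries a phenyl ring with a fluorine atom meta to the point of attachment. The two ends of the nitrous oxide chain add across the triple bond: O7-C3 forms at the methyl-bearing carbon, and N1-C9 forms at the aryl-bearing carbon. O7-N4 drops to a single bond, and C3-C9 is no longer a triple bond. What is new in the product is a ring holding one oxygen and two adjacent nitrogens beside the two alkyne carbons, and the formal charges of N1 and N4 are gone.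

For this reaction's class there is a card (the numbers of one class's reactions, counted together), made from 39 reactions that we computed ourselves; as drawn, each is a 1,3-dipolar cycloaddition of nitrous oxide to an alkyne; without exception they pair nitrous oxide with a disubstituted alkyne. Energies are electronic energies at ωB97M-V/def2-TZVP//B3LYP-D3(BJ)/def2-SVP in the gas phase; a barrier counts from the separated molecules. From 27.3 kcal/mol to 30.2 kcal/mol run the middle eight tenths of the card's barriers; the median of all is 29.0 kcal/mol. With each member left out in turn, the median of the others misses its barrier by 1.0 kcal/mol on the mean and comes within two kcal/mol for 95% of them. The other members' median gives this reaction 28.9 kcal/mol. The calculation on this reaction itself puts the barrier at 30.2 kcal/mol. Among the card's barriers this one lies at the upper edge of the span that holds eight of ten, within 0.1 kcal/mol of that end. Estimate and calculation lie 1.3 kcal/mol apart, the estimate too low; on the mean the card errs by 1.0 kcal/mol, so this miss is the larger. At the saddle point, eight of ten of the card's reactions show O7-C3 at 2.12 Å to 2.22 Å; estimate 2.18 Å, calculation 2.16 Å; eight of ten of the card's reactions show N1-C9 at 1.98 Å to 2.07 Å; estimate 2.04 Å, calculation 2.07 Å.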